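A: Take the step `C[C:8](/[CH:7]=[C:1](/c1ccncc1)[CH:9]=[CH2:3])=[C:6]=O>>C[C:8]1=[CH:7][C:1](c2ccncc2)=[CH:9][CH2:3][C:6]1=O`. On the left, C6 is the ketene carbon: it carries the oxygen and is double-bonded to C8, which also bears a methyl group. C8 is joined to C7, and C7 is double-bonded to C1. C1 bears a pyridine ring and C9, and C9 is double-bonded to the terminal methylene carbon C3.

B: And what changes on the way to the right-hand side?

A: C6-C3 forms and closes the ring. C6-C8 drops to a single bond, C8-C7 rises to a double bond, C7-C1 drops to a single bond, C1-C9 rises to a double bond and C9-C3 drops to a single bond. As drawn, from left to right, this step is a six-electron ring closure of a dienylketene to a cyclohexa-2,4-dienone.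

B: How high is the barrier for that closure? And which barrier do we mean: which kind of energy, which level?

A: Unless something else is named, an energy here is an electronic energy at ωB97M-V/def2-TZVP on geometries from B3LYP-D3(BJ)/def2-SVP in the gas phase, and a barrier is counted from the minimum at the reactant end of the path. For this closure the calculation finds a barrier in electronic energy above the minimum at the reactant end of the path at ωB97M-V/def2-TZVP//B3LYP-D3(BJ)/def2-SVP in the gas phase that comes to 9.9 kcal/mol.

B: Go on from there, one kind of energy at a time. What about zero-point energy?

A: The step shows a barrier in electronic energy with zero-point energy above the minimum at the reactant end of the path at ωB97M-V/def2-TZVP//B3LYP-D3(BJ)/def2-SVP in the gas phase that comes to 9.6 kcal/mol.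

B: Enthalpy?

A: Here the step has a barrier in enthalpy above the minimum at the reactant end of the path at ωB97M-V/def2-TZVP//B3LYP-D3(BJ)/def2-SVP in the gas phase that comes to 9.0 kcal/mol.

B: And free energy?

A: The calculation arrives at a barrier in free energy (harmonic, 1 atm) above the minimum at the reactant end of the path at ωB97M-V/def2-TZVP//B3LYP-D3(BJ)/def2-SVP in the gas phase that comes to 10.5 kcal/mol.

B: What of the low modes?

A: That treatment yields a barrier in free energy (low modes after Grimme, 1 atm) above the minimum at the reactant end of the path at ωB97M-V/def2-TZVP//B3LYP-D3(BJ)/def2-SVP in the gas phase that comes to 10.3 kcal/mol.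

B: What is the standard state in all this?

A: The standard state of a free energy for a dissolved species is the reference concentration at which that species is counted.

B: Then change the reference.

A: The harmonic treatment yields a barrier in free energy (harmonic, 1 M) above the minimum at the reactant end of the path at ωB97M-V/def2-TZVP//B3LYP-D3(BJ)/def2-SVP in the gas phase that comes to 10.5 kcal/mol. The low-mode treatment comes to a barrier in free energy (low modes after Grimme, 1 M) above the minimum at the reactant end of the path at ωB97M-V/def2-TZVP//B3LYP-D3(BJ)/def2-SVP in the gas phase that comes to 10.3 kcal/mol.

B: Now keep the geometries and change the level.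

A: The barrier in electronic energy above the minimum at the reactant end of the path in the gas phase, always with the saddle point and the minima on both sides as optimised at B3LYP-D3(BJ)/def2-SVP, comes to 6.3 kcal/mol at B3LYP-D3(BJ)/def2-SVP, 6.6 kcal/mol at B3LYP/6-31G(d), 8.9 kcal/mol at M06-2X/6-31G(d), 6.0 kcal/mol at PBE0-D3(BJ)/def2-TZVP and 9.9 kcal/mol at ωB97M-V/def2-TZVP.

B: And each of those against the level of the geometries?

A: Three comparisons answer that. Set against B3LYP-D3(BJ)/def2-SVP, B3LYP/6-31G(d)//B3LYP-D3(BJ)/def2-SVP moves the barrier, counted from the minimum at the reactant end of the path, by 0.3 kcal/mol, which counts as about the same, both in electronic energy in the gas phase. Next, set against B3LYP-D3(BJ)/def2-SVP, M06-2X/6-31G(d)//B3LYP-D3(BJ)/def2-SVP raises the barrier, counted from the minimum at the reactant end of the path, by 2.6 kcal/mol, both in electronic energy in the gas phase. Then, set against B3LYP-D3(BJ)/def2-SVP, PBE0-D3(BJ)/def2-TZVP//B3LYP-D3(BJ)/def2-SVP moves the barrier, counted from the minimum at the reactant end of the path, by 0.3 kcal/mol, which counts as about the same, both in electronic energy in the gas phase.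

B: Where does the step lead?

A: The closure has a reaction energy of -32.8 kcal/mol in electronic energy between the minima at the two ends of the path at B3LYP-D3(BJ)/def2-SVP in the gas phase. It has a reaction energy of -33.3 kcal/mol in electronic energy between the minima at the two ends of the path at ωB97M-V/def2-TZVP//B3LYP-D3(BJ)/def2-SVP in the gas phase.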